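Which groups sit on or next to the reacting atoms of `Fc1cc(F)cc(/[N:7]=[CH:3]/[CH:4]=[N+:8]=[N-:6])c1>>Fc1cc(F)cc(-[n:7]2[n:6][n:8][cH:4][cH:3]2)c1`? N7 carries an aryl group, a phenyl ring with a fluorine atom on each of its two meta positions. Neither fluorine stands on a carbon next to the one that bears N7: both ortho positions of the ring carry hydrogen. C3 and C4 each carry one hydrogen and no other substituent. C4 also bears the diazo group, with N8 as its inner nitrogen and N6 as its terminal one. N8 is drawn with a formal positive charge, N6 with a formal negative charge, and N6 bears no substituent.

How are these atoms linked in the reactant? Read from the aryl group, the chain runs N7, C3, C4, N8, N6: five atoms, with N7 and N6 at its two ends. N7-C3 is drawn as a double bond and C3-C4 as a single bond. The molecule is open, and its only ring is the aryl ring.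

The step drawn here, read from left to right, is a ring closure of an alpha-diazoimine to a 1,2,3-triazole.

Which bond is new? N7-N6 forms, and it joins the two ends of the chain, so a ring closes. That is the one bond that forms. Nothing breaks as drawn: each atom of the chain stays linked to the neighbours it had in the reactant.

What becomes of the bonds inside the chain? N7-C3 drops to a single bond, and so does C4-N8. C3-C4 gains double-bond character. N8-N6 stands in the new ring, where N6 has N7 and N8 as its two neighbours.

What does the product look like? It is drawn with a five-membered ring of three nitrogen atoms and two carbon atoms, and with no formal charge on any atom. N7 has three neighbours: the aryl carbon, C3 and N6. The aryl group stays on N7, with both fluorine atoms in place, and C3 and C4 keep their hydrogens.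

At B3LYP-D3(BJ)/def2-SVP in the gas phase: electronic energies, counted from the minimum at the reactant end of the path; a bond's progress is the share made of its change in Wiberg bond order between the path's two ends. The step has a barrier of 7.7 kcal/mol and a reaction energy of -16.8 kcal/mol. At the saddle point N7-N6 measures 2.25 Å (bond order 0.32).

There the forming bond has come 22% of its way; in its class, 88 steps computed alike, the median is 20% and eight of ten lie between 16% and 23%: this step lies at the upper edge of that span, within a point of its end. Cut in two at their median reaction energy, -20.4 kcal/mol, these steps part so: the more downhill half has its saddle points at a median of 19%, the other half at 22%: in this class the bonds have come less far at the saddle points of the more downhill steps; this step is of the less downhill half. Three classes computed alike, in the order of their median reaction energies, each with that median and with the median of how far the bonds have come at its saddle points: 54 steps of the kind a [2+2] cycloaddition of a ketene with an alkyne to a cyclobutenone: -40.7 kcal/mol, 36%; this step's own class, 88 steps: -20.4 kcal/mol, 20%; 49 steps of the kind a 1,5-shift of a silyl group between the two oxygens of a silyl enol ether of a 1,3-dicarbonyl compound: +0.7 kcal/mol, 50%. In this step's class the bonds have come within 4 points of the class's median in eight of ten or more of the steps: so much to allow for on a next step of the class; less far the more downhill that next step is.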